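A: Start with the five-membered ring of `[O:1]=[C:6]1[CH:8]=[C:10](c2ccccc2C2OCCO2)[O:9][C:5]1=[O:2]`. It holds O9, C5, C6, C8 and C10, and the ring oxygen O9 sits between C5 and C10. C5 and C6 are neighbours, and each carries a carbonyl oxygen outside the ring: O2 on C5, O1 on C6.

B: And the other two ring atoms?

A: C8 bears a hydrogen and a double bond to C10. C10 carries the benzene ring, and the ortho position of that benzene ring holds a dioxolane ring.

B: So C5 is bonded to O9, C6 and O2. Which bonds go?

A: The reaction as drawn is `c1ccc([C:10]2=[CH:8][C:6](=[O:1])[C:5](=[O:2])[O:9]2)c(C2OCCO2)c1>>c1ccc([C:10]([CH:8]=[C:6]=[O:1])=[O:9])c(C2OCCO2)c1.[C-:5]#[O+:2]`. O9-C5 breaks, C5-C6 breaks, and C5 leaves with O2.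

B: What becomes of the remaining atoms?

A: O9-C10 rises to a double bond, C6-C8 rises to a double bond, and C8-C10 drops to a single bond, while in the leaving fragment C5-O2 rises to a triple bond. The furan ring has opened, and the dioxolane ring stands untouched in `O=C=CC(=O)c1ccccc1C1OCCO1`, beside `[C-]#[O+]`.

A: As drawn, from left to right, this step is a loss of carbon monoxide from a furan-2,3-dione to an alpha-oxoketene.

B: Where do the structures come from?

A: The saddle point and the minima on both sides were optimised at B3LYP-D3(BJ)/def2-SVP. Every other level is a single point on those geometries.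

B: Then two questions are open. What does going from the geometry's own level to each other level do to the barrier, and how high is the barrier at each?

A: Energies are given in electronic energy at B3LYP-D3(BJ)/def2-SVP in the gas phase, unless something else is named, and a barrier is counted from the reactant at its lowest located minimum.

B: Take B3LYP/6-31G(d). What does it do to the barrier?

A: In the calculation, set against B3LYP-D3(BJ)/def2-SVP, B3LYP/6-31G(d)//B3LYP-D3(BJ)/def2-SVP moves the barrier, counted from the reactant at its lowest located minimum, by 0.2 kcal/mol, which counts as about the same, both in electronic energy in the gas phase.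

B: And B3LYP/def2-SVP?

A: Here, set against B3LYP-D3(BJ)/def2-SVP, B3LYP/def2-SVP//B3LYP-D3(BJ)/def2-SVP raises the barrier, counted from the reactant at its lowest located minimum, by 1.1 kcal/mol, both in electronic energy in the gas phase.

B: Now PBE0-D3(BJ)/def2-TZVP.

A: For this step, set against B3LYP-D3(BJ)/def2-SVP, PBE0-D3(BJ)/def2-TZVP//B3LYP-D3(BJ)/def2-SVP raises the barrier, counted from the reactant at its lowest located minimum, by 3.3 kcal/mol, both in electronic energy in the gas phase.

B: What about ωB97M-V/def2-TZVP?

A: As computed, set against B3LYP-D3(BJ)/def2-SVP, ωB97M-V/def2-TZVP//B3LYP-D3(BJ)/def2-SVP moves the barrier, counted from the reactant at its lowest located minimum, by 0.8 kcal/mol, which counts as about the same, both in electronic energy in the gas phase.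

B: And ωB97X-D/def2-TZVP?

A: Once more in the calculation, set against B3LYP-D3(BJ)/def2-SVP, ωB97X-D/def2-TZVP//B3LYP-D3(BJ)/def2-SVP moves the barrier, counted from the reactant at its lowest located minimum, by 0.9 kcal/mol, which counts as about the same, both in electronic energy in the gas phase.

B: Now the barriers themselves, in that order.

A: For this saddle point, keeping the structures of the saddle point and of the minima on both sides as B3LYP-D3(BJ)/def2-SVP gave them, the barrier in electronic energy above the reactant at its lowest located minimum in the gas phase is 29.9 kcal/mol at B3LYP-D3(BJ)/def2-SVP, 29.7 kcal/mol at B3LYP/6-31G(d), 31.0 kcal/mol at B3LYP/def2-SVP, 33.2 kcal/mol at PBE0-D3(BJ)/def2-TZVP, 29.1 kcal/mol at ωB97M-V/def2-TZVP and 30.8 kcal/mol at ωB97X-D/def2-TZVP.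

B: Now the reaction energies, level by level in the same order.

A: The calculation gives a reaction energy of 22.1 kcal/mol in electronic energy between the separate, relaxed molecules of the two sides at B3LYP-D3(BJ)/def2-SVP in the gas phase. Next comes a reaction energy of 20.2 kcal/mol in electronic energy between the separate, relaxed molecules of the two sides at B3LYP/6-31G(d)//B3LYP-D3(BJ)/def2-SVP in the gas phase. Beside it stands a reaction energy of 20.3 kcal/mol in electronic energy between the separate, relaxed molecules of the two sides at B3LYP/def2-SVP//B3LYP-D3(BJ)/def2-SVP in the gas phase.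

B: And the remaining three?

A: There is a reaction energy of 24.7 kcal/mol in electronic energy between the separate, relaxed molecules of the two sides at PBE0-D3(BJ)/def2-TZVP//B3LYP-D3(BJ)/def2-SVP in the gas phase. Then comes a reaction energy of 14.4 kcal/mol in electronic energy between the separate, relaxed molecules of the two sides at ωB97M-V/def2-TZVP//B3LYP-D3(BJ)/def2-SVP in the gas phase. The series closes with a reaction energy of 16.2 kcal/mol in electronic energy between the separate, relaxed molecules of the two sides at ωB97X-D/def2-TZVP//B3LYP-D3(BJ)/def2-SVP in the gas phase.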